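I begin with what the forecaster had. It saw the structures and the list of bonds that change. It saw no number from the calculation. The reaction as drawn is `C[CH:8]([OH:2])[C:6](O)(O)[CH:9]=O>>C[CH:8]=[C:6](O)O.O=[CH:9][OH:2]`.

I read the labels. C8 bears the methyl group and the hydroxyl oxygen O2. C6 bears two hydroxyl groups and is bonded to C8 and C9. C9 is the aldehyde carbon. Now I count the changes. C9-O2 forms. C6-C9 breaks. C8-O2 breaks. C6-C8 rises to a double bond. So O2 leaves C8 and ends up on C9, and C9 departs in `O=[CH:9][OH:2]`. At the transition state the reacting atoms C8, C6, C9 and O2 form a ring of four atoms.

Now the forecaster's line of thought. The forecaster reasoned that a four-center shift would lack the orbital phasing of allowed pericyclic steps. It reasoned that the two hydroxyl groups on C6 should help a little as C6-C9 stretches. The forecaster thought the aldehyde should invite O2 toward C9. It reasoned that the methyl on C8 should lower the cost of the alkene character slightly. The forecaster judged that the oxygen would still have to bridge two carbons that start apart. It concluded that the barrier should sit below a bare hydrocarbon four-center shift and above any allowed pericyclic step.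

The geometry came next. The forecaster reasoned that carbon-carbon cleavage would lag only slightly behind oxygen transfer. It expected C6-C9 to be stretched well past its normal length. The forecaster expected C9-O2 to be the shorter of the two because the aldehyde carbon would pull the oxygen in early. It pictured both bonds as roughly matched in progress. The forecaster concluded that the transition state would be central between reactant and product.

Now the calculation. I go bond by bond.

Take C6-C9. The optimised structure has C6-C9 at 1.54 Å at the reactant end of the path and C6-C9 at 1.74 Å at the transition state. The forecast of 2.05 Å for C6-C9 came out 0.31 Å too long.

Then C9-O2. Along the computed path I read C9-O2 at 1.33 Å at the product end of the path and C9-O2 at 1.54 Å at the transition state. The forecast of 1.95 Å for C9-O2 came out 0.41 Å too long.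

C8-O2 remains. I note C8-O2 at 1.41 Å at the reactant end of the path and C8-O2 at 2.07 Å at the transition state.

One convention comes next: bond orders are Wiberg bond orders in the IAO basis and charges are IAO charges, at B3LYP-D3(BJ)/def2-SVP. How far has each bond come? The saddle point carries a C9-O2 bond order of 0.73 at the transition state, a C6-C9 bond order of 0.62 and a C8-O2 bond order of 0.29. Beside them stands a C6-C8 bond order of 1.13. I turn those into progress. C9-O2 stands at 62% of its change in bond order. C6-C9 stands at 32% of its change in bond order. C8-O2 stands at 70% of its change in bond order. C6-C9 lags further behind C9-O2 than the forecaster expected when it pictured them as roughly matched. The three forming and breaking bonds have made 55% of their change in bond order on average. The blind forecast that the transition state would be central holds: the saddle point is central.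

What about the sequence? Along the path C9-O2 changes before C6-C9. Along the path C6-C9 lags behind C8-O2. Along the path C9-O2 and C8-O2 change together. The path has a single stage.

What moves at the saddle point? The calculation finds a single imaginary frequency of 642i cm-1. C6-C9 makes up 41% of the stretching of the three forming and breaking bonds in the imaginary mode. C8-O2 makes up 41% of the stretching of the three forming and breaking bonds in the imaginary mode. C9-O2 makes up 18% of the stretching of the three forming and breaking bonds in the imaginary mode.

I check one atom as well. On the aldehyde carbon I find 0.24 e on C9 at the reactant end of the path and 0.30 e on C9 at the transition state.

Energy is the last thing I need. The convention for it: barriers are counted from the minimum at the reactant end of the path; unless something else is named they are given in electronic energy, in the gas phase, at ωB97M-V/def2-TZVP//B3LYP-D3(BJ)/def2-SVP. For the overall step I read a -1.0 kcal/mol reaction energy in electronic energy between the minima at the two ends of the path at ωB97M-V/def2-TZVP//B3LYP-D3(BJ)/def2-SVP in the gas phase. Then the climb itself. The barrier in electronic energy above the minimum at the reactant end of the path in the gas phase, always with the saddle point and the minima on both sides as optimised at B3LYP-D3(BJ)/def2-SVP, comes to 54.6 kcal/mol at B3LYP-D3(BJ)/def2-SVP, 60.9 kcal/mol at M06-2X/def2-TZVP and 58.4 kcal/mol at ωB97M-V/def2-TZVP. The blind forecast of 58.0 kcal/mol for the barrier in electronic energy above the minimum at the reactant end of the path at ωB97M-V/def2-TZVP//B3LYP-D3(BJ)/def2-SVP in the gas phase came out 0.4 kcal/mol too low, which counts as a hit.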